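`COc1cccc([C:5]2=[C:3](C)[CH2:6]S[CH2:7]2)c1>>COc1cccc(-[c:5]2[c:3](C)[cH:6]s[cH:7]2)c1.[H][H]`

`COC(=O)O[C:5]1=[C:3](C)[CH2:6]S[CH2:7]1>>COC(=O)O[c:5]1[c:3](C)[cH:6]s[cH:7]1.[H][H]`

The pair shown is made of two reactions of a single class: each time, from left to right as drawn, a loss of dihydrogen from a five-membered ring (a 1,4-elimination across the ring).

Both reactions start from the same five-membered ring, built from C5, C3, C6, C7 and one sulfur, with a methyl group on C3. The left-hand side of each reaction is that ring alone, with two hydrogens on C6 and two on C7. The right-hand side is the ring with one hydrogen on each of these carbons, plus a molecule of dihydrogen. The new bond H6-H7 forms and makes that dihydrogen. C6-H6 breaks, and C7-H7 breaks. C6-C3 rises to a double bond, C5-C7 rises to a double bond, and C3-C5 drops to a single bond. The one group that is changed sits on C5. In the 3-methoxyphenyl member, C5 carries a benzene ring through a carbon-carbon bond, with the methoxy group meta to that bond. In the methoxycarbonyloxy member, C5 carries an oxygen joined to a carbonyl carbon that bears a methoxy group. On both sides of each reaction the group stands on C5, itself an atom whose ring bonds change. C5 is next to C7, which gives up H7. C6, which gives up H6, lies two ring bonds away through C3.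

Either member's reaction energy is a difference between the separate, relaxed molecules of the two sides: right-hand side less left-hand side; structures are not part of the comparison: reactants and products are the gas-phase ones in both media; which member has the lower, that is the more negative, reaction energy is said only for differences above 1.0 kcal/mol; the level B3LYP-D3(BJ)/def2-SVP and electronic energy are common to the four reaction energies.

In the gas phase, 16.3 kcal/mol is computed as the reaction energy of the 3-methoxyphenyl member, 17.3 kcal/mol as that of the methoxycarbonyloxy member; with a difference of 1.0 kcal/mol no lower member is named.

The reaction energies in a conductor-like polarizable continuum model of toluene are 16.4 kcal/mol (the 3-methoxyphenyl member) and 18.0 kcal/mol (the methoxycarbonyloxy member): the 3-methoxyphenyl member is lower in reaction energy by 1.6 kcal/mol.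

The methoxycarbonyloxy member's reaction energy less the 3-methoxyphenyl member's equals the energy of an exchange on paper, in which the methoxycarbonyloxy member's reaction runs forwards and the 3-methoxyphenyl member's backwards.

Between the gas phase and the conductor-like model of toluene the shifts in reaction energy are +0.1 kcal/mol for the 3-methoxyphenyl member, +0.7 kcal/mol for the methoxycarbonyloxy member; the difference was +1.0 kcal/mol and becomes +1.6 kcal/mol: a change of 0.6 kcal/mol.

The count for this class covers 247 pairs built from 215 reactions: a pair's difference changes by a median of 0.1 kcal/mol, against 0.6 kcal/mol for a reaction energy alone, both as sizes; in eight pairs out of ten the change is 0.2 kcal/mol or less; ranking is possible in the gas phase for 97 pairs: in the conductor-like model of toluene the ranking comes out the same in 94, opposite in none, too close to call in 3; this pair was itself counted for the class.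

In the case of one more pair from this class, the difference in the gas phase serves as the estimate in the conductor-like model of toluene, to within 0.2 kcal/mol eight times out of ten; the ranking is kept in 94 of 97 ranked pairs; single reaction energies are shifted at least twice as much, 0.6 kcal/mol against 0.1 kcal/mol in the median; the 0.2 kcal/mol reflects how the differences scatter, not how accurate the continuum model is.

Held against that rule, this pair's difference changes by 0.6 kcal/mol, outside the rule's 0.2 kcal/mol; in the gas phase no lower member can be named, while in the conductor-like model of toluene the 3-methoxyphenyl member lies lower.

How often such an estimate holds was counted on some computed cases of the class; for further cases it may hold less often.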